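`Fc1cccc(-c2cc[c:5]([N+:9]#[C-:6])cc2)c1`

C5, the reacting ring carbon, stands in a benzene ring and carries the isocyano group through N9, which bears a formal positive charge. C6, the terminal atom of that group, bears a formal negative charge and has no other neighbour than N9. The two ring positions beside C5 are unsubstituted, and each carries a hydrogen. Para to C5 in the same ring sits a second benzene ring, which has a fluorine meta to the bond that links the two rings. The reaction as drawn is `Fc1cccc(-c2cc[c:5]([N+:9]#[C-:6])cc2)c1>>Fc1cccc(-c2cc[c:5]([C:6]#[N:9])cc2)c1`. As drawn, from left to right, this step is a rearrangement of an isocyanide to a nitrile.

One molecule stands on each side of the arrow, and the two structures hold the same atoms. The labels mark three atoms: the ring carbon C5 and the two atoms of the group it carries. One bond breaks and one bond forms, and both lie at C5. C5-N9 breaks, and C5-C6 forms. The triple bond within the group is drawn on both sides, so the two atoms of the group stay joined to each other, and the change lies in which of them is attached to the ring. The fluorine, the second ring, the bond between the rings and the ring hydrogens are drawn alike in reactant and product, and none of them is on the list of changing bonds. New in the product is the bond from the ring to carbon: C5 now bears a cyano group through C6, N9 is the terminal atom, and no formal charge remains on either atom.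

Counted from the reactant at its lowest located minimum; in this class one molecule passes through the saddle point; all at B3LYP-D3(BJ)/def2-SVP, geometries and harmonic frequencies too, as an ideal gas at 298.15 K and 1 atm. Added here are the changes in zero-point energy and thermal enthalpy and the entropy term, which is minus the temperature times the change in entropy. The barrier goes from 42.0 kcal/mol in electronic energy to 40.6 kcal/mol in free energy: by -1.4 kcal/mol. In the 192 reactions counted for this class the median correction is -1.5 kcal/mol, four in five from -1.9 kcal/mol to -1.3 kcal/mol; here it lies inside that range. A margin of 0.4 kcal/mol around the electronic barrier less 1.5 kcal/mol took in at least four in five of these reactions: keep it for a further reaction. Here: 40.5 kcal/mol with the median correction, 40.6 kcal/mol by the calculation: 0.1 kcal/mol apart, inside the margin.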